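`C[C:4]#[N+:2][S-:7].C[C:1](C)=[CH:8]c1ncco1>>C[C:4]1=[N:2][S:7][C:1](C)(C)[C@@H:8]1c1ncco1`

`[CH:4]#[N+:2][S-:7].C[C:1](C)=[CH:8]c1ncco1>>C[C:1]1(C)[S:7][N:2]=[CH:4][C@@H:8]1c1ncco1`

The pair shown is made of two reactions of a single class: from left to right as drawn, a 1,3-dipolar cycloaddition of a nitrile sulfide to an alkene each time.

The methyl member and the hydrogen member share one left-hand partner, the same alkene: C1 carries two methyl groups and is double-bonded to C8, and C8 carries a hydrogen atom and an oxazole ring. The other left-hand partner in each member is a nitrile sulfide, an open chain of three heavy atoms in which C4 is triple-bonded to N2 and N2 is singly bonded to S7, with a formal positive charge on N2 and a formal negative charge on S7. The right-hand side of each reaction is one molecule, a five-membered ring of the atoms C4, N2, S7, C1 and C8, with no formal charges. Two bonds are new on that side: C4-C8 forms and S7-C1 forms. Two bonds of the left-hand side change: C4-N2 drops to a double bond and C8-C1 drops to a single bond. The one group that is changed stands on C4. In the methyl member C4 carries a methyl group, in the hydrogen member a hydrogen atom. On each side of each reaction this group is bonded directly to C4, an atom whose bonds change.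

Both reaction energies are defined alike: the difference between the separate, relaxed molecules of the two sides, with the left-hand side subtracted; only the kind of energy changes; level and medium stay B3LYP-D3(BJ)/def2-SVP and the gas phase; reactants and products keep the structures optimised at B3LYP-D3(BJ)/def2-SVP, where their harmonic frequencies are computed as well; a difference of 1.0 kcal/mol or less is too close to call; above that, the lower reaction energy is the more negative or less positive one; the conditions behind a free energy are an ideal gas at 1 atm for each molecule, and 298.15 K; where two molecules become one, the free motion of two is traded for vibration in one, and the entropy so lost puts the reaction energy in free energy above the electronic one. The methyl member has a reaction energy of -37.5 kcal/mol in electronic energy, the hydrogen member one of -39.9 kcal/mol; the difference comes to 2.4 kcal/mol, and the lower value belongs to the hydrogen member. In free energy the reaction energy of the methyl member is -20.4 kcal/mol and that of the hydrogen member -23.2 kcal/mol; the difference comes to 2.8 kcal/mol, and the lower value belongs to the hydrogen member. On paper, the hydrogen member's reaction forwards and the methyl member's backwards add up to an exchange, whose energy is the hydrogen member's reaction energy less the methyl member's. The shifts from electronic energy to free energy are +17.1 kcal/mol (the methyl member) and +16.7 kcal/mol (the hydrogen member): the difference goes from -2.4 kcal/mol to -2.8 kcal/mol, a change of 0.4 kcal/mol. From 621 reactions of this class 1,131 pairs were formed and counted: the median sizes are 17.4 kcal/mol for the shift of a reaction energy and 0.7 kcal/mol for the change of a difference; in eight pairs out of ten the change stays at 1.4 kcal/mol or less; a lower member is named in electronic energy in 879 pairs; in free energy that member stays lower in 802, gives way in none, and the call is too close in 77; this pair was itself counted. On a further pair from this class, the difference in free energy can be put equal to the one in electronic energy, a rule that is off by 1.4 kcal/mol or less eight times out of ten; in 802 of the 879 ranked pairs the lower member stays the same; for a single reaction energy the median shift is 17.4 kcal/mol, two times the difference's 0.7 kcal/mol or more; what is measured is the change of the kind of energy, not the error of the harmonic treatment. Carried over unchanged, this pair's difference would be off by 0.4 kcal/mol, within the 1.4 kcal/mol allowed; and the hydrogen member keeps the lower reaction energy from electronic energy to free energy.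

How often such an estimate holds was counted on some computed cases of the class; for further cases it may hold less often.

B3LYP-D3(BJ)/def2-SVP puts the electronic reaction energies too high: on the same geometries ωB97M-V/def2-TZVP gives -46.3 kcal/mol for the methyl member and -49.1 kcal/mol for the hydrogen member.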